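Let us put the step on the board and start with the bonds that have to change: `C[C@@:6]1(c2ccncc2)[CH:5]=[CH:3][C:8]1=O>>C/[C:6](c1ccncc1)=[CH:5]\[CH:3]=[C:8]=O`. C8-C6 breaks. C8-C3 rises to a double bond, C5-C6 rises to a double bond, and C3-C5 drops to a single bond. On the left we draw a four-membered ring that holds a carbonyl group. C6 carries a methyl group and a pyridine ring. On the right the ring is gone, and C8 has double bonds to both C3 and its oxygen. The step drawn here, read from left to right, is an electrocyclic ring opening of a cyclobutenone to a vinylketene.

We have one saddle point on the board, and several questions about it. How high is it? When we say "the barrier", which number do we mean? How far does each kind of energy move that number? And where does the path end, relative to where it began?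

We need a convention before we answer. The level is ωB97M-V/def2-TZVP//B3LYP-D3(BJ)/def2-SVP in the gas phase and the energies are given in electronic energy, unless something else is named; a barrier is counted from the minimum at the reactant end of the path. Our reference point is then the plain electronic figure, and the calculation finds a barrier in electronic energy above the minimum at the reactant end of the path at ωB97M-V/def2-TZVP//B3LYP-D3(BJ)/def2-SVP in the gas phase that comes to 26.9 kcal/mol.

Now we walk through the kinds of energy, one at a time, on this same saddle point. We begin with the zero-point term, and the step shows a barrier in electronic energy with zero-point energy above the minimum at the reactant end of the path at ωB97M-V/def2-TZVP//B3LYP-D3(BJ)/def2-SVP in the gas phase that comes to 25.5 kcal/mol. Next on the board goes a barrier in enthalpy above the minimum at the reactant end of the path at ωB97M-V/def2-TZVP//B3LYP-D3(BJ)/def2-SVP in the gas phase that comes to 25.4 kcal/mol.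

The free energy of activation is the difference in Gibbs free energy between the transition state and the reactant, the quantity that enters the rate constant in transition-state theory. For our ring opening we write down a barrier in free energy (harmonic, 1 atm) above the minimum at the reactant end of the path at ωB97M-V/def2-TZVP//B3LYP-D3(BJ)/def2-SVP in the gas phase that comes to 26.4 kcal/mol. The treatment of the low modes is the next choice, and here the calculation has a barrier in free energy (low modes after Grimme, 1 atm) above the minimum at the reactant end of the path at ωB97M-V/def2-TZVP//B3LYP-D3(BJ)/def2-SVP in the gas phase that comes to 25.9 kcal/mol.

The standard state comes at the end of the walk. With the harmonic treatment we write a barrier in free energy (harmonic, 1 M) above the minimum at the reactant end of the path at ωB97M-V/def2-TZVP//B3LYP-D3(BJ)/def2-SVP in the gas phase that comes to 26.4 kcal/mol. With the Grimme treatment of the low modes we write a barrier in free energy (low modes after Grimme, 1 M) above the minimum at the reactant end of the path at ωB97M-V/def2-TZVP//B3LYP-D3(BJ)/def2-SVP in the gas phase that comes to 25.9 kcal/mol.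

That leaves the far end of the path. The step has a reaction energy in electronic energy between the minima at the two ends of the path at ωB97M-V/def2-TZVP//B3LYP-D3(BJ)/def2-SVP in the gas phase that comes to -4.6 kcal/mol. We also note a reaction energy in electronic energy between the minima at the two ends of the path at B3LYP-D3(BJ)/def2-SVP in the gas phase that comes to -9.0 kcal/mol.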